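Which way round does `[CH2-:6][N+:8]#[C:7]C` add to `[CH2:4]=[CH:1]SCC`, and what barrier comes with each orientation?

Two bonds have to be made, each from one of C6 and C7 to one of C1 and C4, and C1-C4 drops to a single bond while C7-N8 drops from a triple to a double bond. No bond breaks outright in the drawing. Let us read the labels off the structures. In `CCS[CH:1]=[CH2:4]`, C1 carries the ethylthio group and C4 is the unsubstituted methylene end. In `C[C:7]#[N+:8][CH2-:6]`, C7 carries the methyl group, C6 is the methylene end with the formal negative charge, and N8 links the two and bears the formal positive charge.

The partner has two carbons to bond and the alkene has two carbons to offer, and they can pair up in two ways. On the substituted carbon at substituted carbon path, C7-C1 and C6-C4 form: `C[C:7]#[N+:8][CH2-:6].CCS[CH:1]=[CH2:4]>>CCS[C@H:1]1[C:7](C)=[N:8][CH2:6][CH2:4]1`. Round the ring of this product, `CCS[C@@H:1]1[CH2:4][CH2:6][N:8]=[C:7]1C`, the atoms run C1, C7, N8, C6, C4. On the substituted carbon at unsubstituted carbon path, C7-C4 and C6-C1 form: `C[C:7]#[N+:8][CH2-:6].CCS[CH:1]=[CH2:4]>>CCS[C@@H:1]1[CH2:6][N:8]=[C:7](C)[CH2:4]1`. Round the ring of this product, `CCS[C@@H:1]1[CH2:6][N:8]=[C:7](C)[CH2:4]1`, the atoms run C1, C6, N8, C7, C4. Each product is drawn with a five-membered ring.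

So the questions are these. Does one new bond run ahead of the other on either path? How high is each barrier above the separated molecules? And what differs between the two transition states?

A word on the measures used from here on: the charges are IAO charges and the bond orders are of Wiberg's kind, in the IAO basis, at B3LYP-D3(BJ)/def2-SVP. Take the path that joins C7 to C1. Which of its two new bonds has come further? In the calculation, at the transition state of the substituted carbon at substituted carbon path, C6-C4 and C7-C1 are about equally far along. And on the path that joins C7 to C4? C7-C4 and C6-C1 are about equally far along at the transition state of the substituted carbon at unsubstituted carbon path. Where do these structures stand along the way from reactants to products? The transition state is early in both paths.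

Now the energies. Unless something else is named, an energy here is an electronic energy at ωB97M-V/def2-TZVP on geometries from B3LYP-D3(BJ)/def2-SVP in the gas phase, and a barrier is counted from the separated molecules. Both paths start from the same two molecules, and their barriers share one zero. Side by side, the barrier in electronic energy above the separated molecules at ωB97M-V/def2-TZVP//B3LYP-D3(BJ)/def2-SVP in the gas phase on the substituted carbon at unsubstituted carbon path, 4.6 kcal/mol, and that on the substituted carbon at substituted carbon path, 4.2 kcal/mol, are about the same. How wide is the gap between them? The barrier in electronic energy above the separated molecules at ωB97M-V/def2-TZVP//B3LYP-D3(BJ)/def2-SVP in the gas phase of the substituted carbon at substituted carbon path and that of the substituted carbon at unsubstituted carbon path lie 0.4 kcal/mol apart, which counts as about the same. Can either path be named as the one with the lower barrier? In this calculation, the substituted carbon at substituted carbon path and the substituted carbon at unsubstituted carbon path lie too close to name a winner.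

What, then, can be compared at the two transition states? The two paths are about the same in the mean share of their change in bond order that the two forming bonds have made, the charge on C7, the charge on C6 and the synchronicity, all at the transition state. That leaves the two alkene carbons, C1 and C4. The calculation has a charge of -0.26 e on C1 at the transition state of the substituted carbon at substituted carbon path, beside a charge of -0.31 e on C4. Turning to the other path, there is a charge of -0.29 e on C1 at the transition state of the substituted carbon at unsubstituted carbon path, beside a charge of -0.28 e on C4.

The two ring products differ in where the ethylthio carbon stands relative to C7. How do they compare in energy? The reaction energy in electronic energy between the separate, relaxed molecules of the two sides at ωB97M-V/def2-TZVP//B3LYP-D3(BJ)/def2-SVP in the gas phase on the substituted carbon at unsubstituted carbon path, -78.0 kcal/mol, and that on the substituted carbon at substituted carbon path, -77.9 kcal/mol, are about the same. And how do the barriers look at the level that supplied the geometries? There, the barrier in electronic energy above the separated molecules at B3LYP-D3(BJ)/def2-SVP in the gas phase on the substituted carbon at unsubstituted carbon path, 2.1 kcal/mol, and that on the substituted carbon at substituted carbon path, 1.7 kcal/mol, are about the same.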